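Look at what is drawn, and start with the groups at the reacting atoms: `Cl[C:3]#[N+:4][O-:2].FC(F)(F)[N:7]=[CH2:8]>>FC(F)(F)[N:7]1[C:3](Cl)=[N:4][O:2][CH2:8]1`. On the left stand two molecules. The nitrile oxide `Cl[C:3]#[N+:4][O-:2]` has a chlorine on C3; C3 is joined to N4, which carries a formal plus charge, and N4 is joined to O2, which carries a formal minus charge. The imine `FC(F)(F)[N:7]=[CH2:8]` has a trifluoromethyl group on N7 and a methylene end at C8, with its two hydrogens. O2 carries nothing beyond N4. As drawn, from left to right, this step is a 1,3-dipolar cycloaddition of a nitrile oxide to an imine.

What stands on the right? You find one molecule, `FC(F)(F)[N:7]1[C:3](Cl)=[N:4][O:2][CH2:8]1`, a ring of five atoms with no formal charges. Go round it once: N7, C3, N4, O2, C8, and back to N7. Which bonds are new? C3-N7 forms, and so does O2-C8. And which are gone? No atom leaves its partner outright. N7-C8 drops to a single bond, and C3-N4, triple on the left, stands as a double bond in the ring.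

Both levels are run on one set of geometries, from B3LYP-D3(BJ)/def2-SVP; reaction energies are differences between the separate, relaxed molecules of the two sides; the energies are electronic, in the gas phase. For this step the calculation gives a reaction energy of -45.7 kcal/mol at B3LYP-D3(BJ)/def2-SVP and of -40.6 kcal/mol at B3LYP-D3(BJ)/def2-TZVP, a shift of +5.1 kcal/mol. Over 74 counted steps of this class, the shift has a median of +5.4 kcal/mol, eight of ten from +4.2 kcal/mol to +6.8 kcal/mol; this step is among those counted and lies inside that span. On a further step of the class, the reaction energy at B3LYP-D3(BJ)/def2-TZVP is estimated as the one at B3LYP-D3(BJ)/def2-SVP plus 5.4 kcal/mol, allowing 1.4 kcal/mol (how far the span above reaches from its median); that margin is on the change of level alone. Applied to this step, the rule turns -45.7 kcal/mol into -40.3 kcal/mol (plus 5.4 kcal/mol); the calculation at B3LYP-D3(BJ)/def2-TZVP has -40.6 kcal/mol, a gap of 0.3 kcal/mol, inside the margin. On the same geometries the more reliable ωB97M-V/def2-TZVP gives this step a reaction energy of -51.2 kcal/mol.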